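Let us put the step on the board and look at it slowly: `N1(C([C@@H](N[CH:8][C@H]2CCCN2C(=O)C)C)=O)CCC[C@@H]1C(=O)O.[CH:9](C#N)=[CH2:3]>>C(=O)(C)N1CCC[C@@H]1[C@H:8]([CH2:3][CH:9]C#N)N[C@H](C(N1[C@H](CCC1)C(O)=O)=O)C`. One new bond has to be made, C8-C3. Nothing has to break outright, and C3-C9 falls to a single bond. In kind, the step is an attack of a carbon radical on an alkene that carries an acceptor group.

Now we read the neighbours of the reacting atoms. C8 is the radical carbon of the substrate, and it carries one hydrogen, an amine nitrogen and a ring carbon. That ring has five atoms, and its nitrogen bears an acetyl group. On the acrylonitrile, C3 is the methylene end of the alkene, and C9 carries one hydrogen and the cyano group. In the product, C8 has four bonded neighbours, and the radical centre is C9, right beside the cyano group.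

That leaves us with some open questions. How close are C8 and C3 at the transition state? How far has C3-C9 stretched there? How high does the barrier lie, and where does the step finish in energy?

We take the geometry before any energy. The transition state has C8-C3 measuring 2.30 Å at the saddle point and a C3-C9 distance of 1.37 Å at the transition state. To place that second distance, we set the two outer pictures beside it, with C3-C9 of length 1.33 Å at the path's start and a C3-C9 distance of 1.49 Å at the product end of the path. The new bond itself shows a C8-C3 length of 1.55 Å at the product end of the path.

Now we can turn to the energies. For these, gas-phase electronic energy is meant, measured from the complex of both partners. A neural network potential named OrbMol v2 yielded both geometries and energies. The addition of the substrate to the acrylonitrile has a barrier that comes to 1.8 kcal/mol. For the whole step we write down a -17.4 kcal/mol reaction energy between the minima at either end. The start is one located arrangement of the partners, in one conformer, which need not be the lowest. The potential was fitted to ωB97M-V/def2-TZVPD. A hydrogen bond that is not drawn joins a hydroxyl hydrogen of the substrate to a nitrile nitrogen of the acrylonitrile at the saddle point and at the end.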